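The forecaster thought at once of a ring closure. In the open chain `C[C:3](/[C:6](N)=[N:2]\N)=[CH:5]\N` the atoms C5, C3, C6 and N2 stand in a row, with a double bond drawn at each end of that row. The product `C[C:3]1=[C:6](N)[N:2](N)[C@@H:5]1N` holds the same four atoms in a ring. C5-N2 forms. C3-C5 drops to a single bond, C6-C3 rises to a double bond, and C6-N2 drops to a single bond. No bond breaks. Amino groups stand on C5, C6 and N2, and a methyl group on C3.

What did the forecaster make of this? The forecaster reasoned that a closure to so small a ring should cost a great deal of energy on the way up. It reasoned that the price of the ring would already be paid while the two ends approach each other. The forecaster thought that pushing two amino-bearing ends together would be of no help, but it expected the nitrogen in the chain to ease the closure somewhat against an all-carbon chain. The forecaster assumed that the product would lie above the open chain. From that it inferred that the transition state should look like the ring, and it expected the new bond to be well developed there, with the two ends close.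

What has to be known before any of this can be judged? The geometry of the saddle point comes before everything else. The reacting atoms form a ring of four atoms there, and the calculation finds a single imaginary frequency of 407i cm-1. On the course of the path, the path has a single stage. The distance between the two ends is the next question. The calculation gives C5-N2 at 2.20 Å at the transition state, to be set beside C5-N2 at 1.56 Å at the product end of the path.

A distance alone does not tell how much bond there is. One convention is needed for that: by bond order is meant the Wiberg bond order in the IAO basis, by charge the IAO charge, at B3LYP-D3(BJ)/def2-SVP. The calculation then gives a bond order of 0.42 for C5-N2 at the transition state, and C5-N2 has covered 47% of the way to its product bond order. What of the three bonds that were already there? At the same point the calculation finds a bond order of 1.19 for C3-C5, a bond order of 1.47 for C6-C3 and a bond order of 1.20 for C6-N2.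

Does charge move between the two ends as they meet? For the carbon end the calculation gives a charge of -0.04 e on C5 at the reactant end of the path and a charge of 0.02 e on C5 at the transition state. For the nitrogen end it gives a charge of -0.25 e on N2 at the reactant end of the path and a charge of -0.34 e on N2 at the transition state.

Only now does the question of height come up, and it needs its own convention: unless something else is named, an energy here is an electronic energy at ωB97M-V/def2-TZVP on geometries from B3LYP-D3(BJ)/def2-SVP in the gas phase, and a barrier is counted from the minimum at the reactant end of the path. How high is the climb? The calculation gives a barrier of 47.6 kcal/mol in electronic energy above the minimum at the reactant end of the path at ωB97M-V/def2-TZVP//B3LYP-D3(BJ)/def2-SVP in the gas phase. Where does the ring end up against the open chain? The calculation gives a reaction energy of 18.2 kcal/mol in electronic energy between the minima at the two ends of the path at ωB97M-V/def2-TZVP//B3LYP-D3(BJ)/def2-SVP in the gas phase.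

With these numbers in hand the guesses can be taken one at a time. On the height of the climb, the blind forecast of 38.0 kcal/mol for the barrier in electronic energy above the minimum at the reactant end of the path at ωB97M-V/def2-TZVP//B3LYP-D3(BJ)/def2-SVP in the gas phase came out 9.6 kcal/mol too low. On the distance between the two ends, the blind forecast of 2.05 Å for C5-N2 at the transition state came out 0.15 Å too short, which counts as a hit. On the place of the saddle point along the path, the blind forecast that the transition state would be late does not hold: the transition state is central.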